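Start with what the drawing of `FC(F)(F)[C:7]1=[CH:9][C@H:4]2O[C@@H:1]1[CH:2]=[CH:6]2` commits us to, and nothing more. An oxygen atom bridges C1 and C4, the two bridgehead carbons. Two carbon bridges span the same bridgeheads. One of them, C2 and C6, carries only hydrogens on its double bond. The other, C7 and C9, has a double bond as well, and C7 bears the trifluoromethyl group right beside C1.

Which bonds have to go? The drawing allows two answers. On path 1, `FC(F)(F)[C:7]1=[CH:9][C@H:4]2O[C@@H:1]1[CH:2]=[CH:6]2>>FC(F)(F)[c:7]1[cH:9][cH:4]o[cH:1]1.[CH:6]#[CH:2]`, C4-C6 and C1-C2 break: the unsubstituted bridge leaves as acetylene, and the trifluoromethyl group stays on the furan ring of `FC(F)(F)c1ccoc1`. On path 2, `FC(F)(F)[C:7]1=[CH:9][C@H:4]2O[C@@H:1]1[CH:2]=[CH:6]2>>FC(F)(F)[C:7]#[CH:9].o1[cH:4][cH:6][cH:2][cH:1]1`, C4-C9 and C1-C7 break: the substituted bridge leaves as `C#CC(F)(F)F`, and the parent furan remains. The group thus sits on an atom of a breaking bond on path 2, and one atom away from the bridgehead C1 on path 1.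

What should that group do to the choice? The forecaster pictured a polarized departure. It reasoned that the forming furan would become an electron-rich ring and that the leaving piece would behave as an electron-poor partner. The forecaster argued that a strongly withdrawing group would sit more comfortably on the leaving alkyne than on the forming ring. The forecaster expected that path 2 would have the lower barrier.

Unless something else is named, an energy here is an electronic energy at ωB97M-V/def2-TZVP on geometries from B3LYP-D3(BJ)/def2-SVP in the gas phase, and a barrier is counted from the reactant at its lowest located minimum. As for the two barriers, the blind forecast that path 2 would have the lower barrier does not hold: the barrier in electronic energy above the reactant at its lowest located minimum at ωB97M-V/def2-TZVP//B3LYP-D3(BJ)/def2-SVP in the gas phase on path 2, 41.0 kcal/mol, and that on path 1, 41.9 kcal/mol, are about the same.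

What, then, do the two transition states look like? Distances alone say little about a bond in the act of breaking, and a yardstick is needed: bond orders are Wiberg bond orders in the IAO basis, at B3LYP-D3(BJ)/def2-SVP. The optimised saddle point of path 1 has C4-C6 at 2.19 Å and C1-C2 at 2.11 Å at the transition state of path 1. C4-C6 has made 61% of its change in bond order, and C1-C2 has made 58% of its change in bond order. What of the pair that breaks on the other path? The saddle point of path 2 has C4-C9 at 2.18 Å and C1-C7 at 2.14 Å at the transition state of path 2. C4-C9 has made 60% of its change in bond order, and C1-C7 has made 61% of its change in bond order.

Can the two barriers be told apart at all? The size of the gap has to be set against what counts as a difference: the barrier in electronic energy above the reactant at its lowest located minimum at ωB97M-V/def2-TZVP//B3LYP-D3(BJ)/def2-SVP in the gas phase of path 1 and that of path 2 lie 0.9 kcal/mol apart, which counts as about the same. Path 2 and path 1 lie too close to name a winner.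

Where does each saddle point sit between reactant and products? The transition state of path 1 is central, while the transition state of path 2 is late. And is the pair of breaking bonds on path 2 in balance? C1-C7 and C4-C9 are about equally far along at the transition state of path 2.

One more thing has to be known: what does each path leave behind once its two fragments stand apart? The reaction energy in electronic energy between the separate, relaxed molecules of the two sides at ωB97M-V/def2-TZVP//B3LYP-D3(BJ)/def2-SVP in the gas phase on path 1, 15.5 kcal/mol, is lower than that on path 2, 21.4 kcal/mol. A last question for a sceptic: what does the same pair of barriers look like with the energies of the geometry calculation itself? The barrier in electronic energy above the reactant at its lowest located minimum at B3LYP-D3(BJ)/def2-SVP in the gas phase on path 1, 36.7 kcal/mol, is higher than that on path 2, 35.4 kcal/mol.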